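The bonds to be made and broken, named by their atom labels, belong to this reaction: `[OH:1][CH3:5].[H]/[N:2]=[CH:8]/C#N>>[O:1]=[CH2:5].N#C[CH2:8][NH2:2]`. Sorted by what happens to the bonds, this step stands with steps that start from two molecules, from a public data set, recomputed alike, in which likewise a carbon-hydrogen bond forms, a hydrogen-nitrogen bond forms, a carbon-hydrogen bond breaks, a hydrogen-oxygen bond breaks, a carbon-oxygen single bond becomes a double bond and a carbon-nitrogen double bond becomes a single bond. The sorting looks at the changing bonds and at which of them share an atom, at nothing beyond in the molecules; the members hold up to 8 non-hydrogen atoms.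

Which bonds are these? H5-C8 and H1-N2 form, while C5-H5 and O1-H1 break.

Which molecule supplies the two hydrogens? It is methanol, `[CH3:5][OH:1]`. O1 bears H1 and is joined to C5, and C5 bears H5 and two further hydrogens.

Which molecule takes them up? It is iminoacetonitrile, `[H]/[N:2]=[CH:8]/C#N`. N2 bears one hydrogen and is double-bonded to C8, and C8 bears one hydrogen and the cyano group. H5 arrives at the carbon, C8, and H1 at the nitrogen, N2.

What happens between the heavy atoms? C5-O1 rises to a double bond, and C8-N2 drops to a single bond.

What do the reacting atoms form at the saddle point? They form a ring of six atoms: C5, O1, H1, N2, C8 and H5.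

What is new in the products? Formaldehyde, `[CH2:5]=[O:1]`, comes away with C5 bearing two hydrogens. Aminoacetonitrile, `N#C[CH2:8][NH2:2]`, has C8 bearing two hydrogens and the cyano group, and N2 bearing two hydrogens as an amino group.

Counted from the separated molecules: electronic energies, gas phase, geometries from B3LYP-D3(BJ)/def2-SVP throughout. +11.0 kcal/mol: by so much this step's barrier moves from B3LYP-D3(BJ)/def2-SVP, 19.6 kcal/mol, to ωB97M-V/def2-TZVP, 30.6 kcal/mol. Of its class 31 steps are computed alike: for them that move has a median of +10.7 kcal/mol, and eight of ten lie between +9.0 kcal/mol and +11.2 kcal/mol: this step lies inside that span. Take the barrier at B3LYP-D3(BJ)/def2-SVP of a next step computed alike and add the median of its class; the barrier at ωB97M-V/def2-TZVP should lie within 1.7 kcal/mol of that: it held in eight of ten or more of these steps. This step itself: 19.6 kcal/mol at B3LYP-D3(BJ)/def2-SVP against 30.6 kcal/mol at ωB97M-V/def2-TZVP, 11.0 kcal/mol apart; with the median added 30.3 kcal/mol, 0.3 kcal/mol apart: within the allowance. This step is itself among the 31 steps counted.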